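Take the structures as drawn before anything else: `[BH3-:3][NH3+:6].COC[C:8](c1ccoc1)=[O:1]>>[BH2:3][NH2:6].COC[C@H:8](c1ccoc1)[OH:1]`. On the left, B3 carries H3 and a formal negative charge, while N6 carries H6 and a formal positive charge, and B3 and N6 are bonded to each other. In the second molecule, the carbonyl carbon C8 is double-bonded to O1 and bears a furan ring and a methoxymethyl group. H3 has to travel from B3 to C8, and H6 from N6 to O1. Two bonds form, H3-C8 and H6-O1, and two break, B3-H3 and H6-N6, while C8-O1 drops to a single bond.

The step drawn here, read from left to right, is a transfer of two hydrogens from an amine borane to a carbonyl group.

How high does the saddle point of this step stand? And does that height stay put when the kind of energy, the method or the surroundings are changed? Before accepting any figure, a careful reader has to know what is being counted and from where. Unless something else is named, an energy here is an electronic energy at ωB97M-V/def2-TZVP on geometries from B3LYP-D3(BJ)/def2-SVP in the gas phase, and a barrier is counted from the separated molecules. On that footing, the calculation finds a barrier of 8.1 kcal/mol in electronic energy above the separated molecules at ωB97M-V/def2-TZVP//B3LYP-D3(BJ)/def2-SVP in the gas phase.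

Is bare electronic energy enough? Zero-point energy is the vibrational energy that a molecule keeps even in its lowest vibrational state. With that term included, the saddle point has a barrier of 6.6 kcal/mol in electronic energy with zero-point energy above the separated molecules at ωB97M-V/def2-TZVP//B3LYP-D3(BJ)/def2-SVP in the gas phase. What about heat content? Enthalpy brings a barrier of 5.9 kcal/mol in enthalpy above the separated molecules at ωB97M-V/def2-TZVP//B3LYP-D3(BJ)/def2-SVP in the gas phase. The next question concerns free energy, which comes out as a barrier of 17.4 kcal/mol in free energy (harmonic, 1 atm) above the separated molecules at ωB97M-V/def2-TZVP//B3LYP-D3(BJ)/def2-SVP in the gas phase. Does the handling of the low modes matter? Their separate treatment yields a barrier of 18.3 kcal/mol in free energy (low modes after Grimme, 1 atm) above the separated molecules at ωB97M-V/def2-TZVP//B3LYP-D3(BJ)/def2-SVP in the gas phase. And the standard state? A change of standard state brings a barrier of 15.5 kcal/mol in free energy (harmonic, 1 M) above the separated molecules at ωB97M-V/def2-TZVP//B3LYP-D3(BJ)/def2-SVP in the gas phase, and beside it stands a barrier of 16.4 kcal/mol in free energy (low modes after Grimme, 1 M) above the separated molecules at ωB97M-V/def2-TZVP//B3LYP-D3(BJ)/def2-SVP in the gas phase.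

What remains to be tested is the method. What happens when the atoms stay exactly where they are and only the energy evaluation is replaced? With the saddle point and the minima on both sides kept as optimised at B3LYP-D3(BJ)/def2-SVP, the barrier in electronic energy above the separated molecules in the gas phase comes to 2.8 kcal/mol at B3LYP-D3(BJ)/def2-SVP, 11.1 kcal/mol at B3LYP/6-31G(d), 6.4 kcal/mol at B3LYP-D3(BJ)/6-31G(d), 7.9 kcal/mol at ωB97X-D/def2-TZVP and 8.1 kcal/mol at ωB97M-V/def2-TZVP. Each replacement needs its own reckoning against the method that produced the geometries. In the first comparison, set against B3LYP-D3(BJ)/def2-SVP, B3LYP/6-31G(d)//B3LYP-D3(BJ)/def2-SVP raises the barrier, counted from the separated molecules, by 8.3 kcal/mol, both in electronic energy in the gas phase. In the second, set against B3LYP-D3(BJ)/def2-SVP, B3LYP-D3(BJ)/6-31G(d)//B3LYP-D3(BJ)/def2-SVP raises the barrier, counted from the separated molecules, by 3.6 kcal/mol, both in electronic energy in the gas phase. In the third, set against B3LYP-D3(BJ)/def2-SVP, ωB97X-D/def2-TZVP//B3LYP-D3(BJ)/def2-SVP raises the barrier, counted from the separated molecules, by 5.1 kcal/mol, both in electronic energy in the gas phase.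

One doubt is left: what happens once the molecules are surrounded by a continuum? Four settings answer it. To begin with, going from the gas phase to a conductor-like polarizable continuum model of toluene at B3LYP-D3(BJ)/def2-SVP, in electronic energy, raises the barrier, counted from the separated molecules, by 5.1 kcal/mol. With the second model, going from the gas phase to the SMD (solvation model based on density) continuum model of toluene at B3LYP-D3(BJ)/def2-SVP, in electronic energy, raises the barrier, counted from the separated molecules, by 5.9 kcal/mol. In the third setting, going from the gas phase to a conductor-like polarizable continuum model of acetonitrile at B3LYP-D3(BJ)/def2-SVP, in electronic energy, raises the barrier, counted from the separated molecules, by 9.2 kcal/mol. The fourth setting completes the set: going from the gas phase to the SMD (solvation model based on density) continuum model of acetonitrile at B3LYP-D3(BJ)/def2-SVP, in electronic energy, raises the barrier, counted from the separated molecules, by 10.7 kcal/mol.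

Where does the step lead? The path ends with a reaction energy in electronic energy between the minima at the two ends of the path at B3LYP-D3(BJ)/def2-SVP in the gas phase that comes to -10.8 kcal/mol. The calculation also finds a reaction energy in electronic energy between the minima at the two ends of the path at ωB97M-V/def2-TZVP//B3LYP-D3(BJ)/def2-SVP in the gas phase that comes to -14.5 kcal/mol.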